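`CC(=O)[C:6]#[N+:7][O-:8].COC[C:1](C(F)F)=[O:5]`

Two bonds to make, C6-O5 and O8-C1, and here is the reaction that asks for them: `CC(=O)[C:6]#[N+:7][O-:8].COC[C:1](C(F)F)=[O:5]>>COC[C@:1]1(C(F)F)[O:8][N:7]=[C:6](C(C)=O)[O:5]1`. As drawn, from left to right, this step is a 1,3-dipolar cycloaddition of a nitrile oxide to a carbonyl group.

Start on the left. The nitrile oxide is a linear-drawn chain of C6, N7 and O8: C6 is triple-bonded to N7, N7 carries a formal plus charge, and O8 is the terminal atom with a formal minus charge. C6 has one further neighbour, the carbonyl carbon of an acetyl group. That acetyl group is the whole of the substitution on this partner.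

The other molecule is a ketone. C1 is double-bonded to O5 and has two carbon neighbours: a methoxymethyl group and a difluoromethyl group. Those two groups differ, and C1 has three neighbours as drawn, so it is no stereocentre yet.

Now the pairing. C6, the carbon end of the nitrile oxide, joins the ketone oxygen O5. O8, the oxygen end, joins the ketone carbon C1. Each new bond links a carbon of one molecule to an oxygen of the other. Nothing has to break outright, as the drawing has it: C6-N7 drops to a double bond and O5-C1 drops to a single bond. At the saddle point the reacting atoms form a ring of five atoms.

The product has a new five-membered ring holding two oxygens and one nitrogen, with its formal charges gone. C1 now bears two ring oxygens plus its two groups, and it is drawn as a defined stereocentre. C6 keeps the acetyl group.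

Electronic energies in the gas phase, barriers from the separated molecules; both levels on geometries from B3LYP-D3(BJ)/def2-SVP. Between B3LYP/def2-SVP and B3LYP-D3(BJ)/def2-SVP this step's barrier moves by -7.1 kcal/mol: from 13.1 kcal/mol to 6.0 kcal/mol. Among the 42 steps of its class computed alike the median move is -5.4 kcal/mol; between -6.5 kcal/mol and -4.8 kcal/mol lie eight of ten: this step lies under the lower end of that span. A next step of this class computed alike: its barrier at B3LYP/def2-SVP plus the class's median, give or take 1.1 kcal/mol, is what to expect at B3LYP-D3(BJ)/def2-SVP: it held in eight of ten or more of these steps. For this step the sum did not come within the allowance: 7.7 kcal/mol, 1.7 kcal/mol from its barrier at B3LYP-D3(BJ)/def2-SVP; without the median added the miss is 7.1 kcal/mol; this step is one of the 42 steps counted.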